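Begin with what sits on the reacting atoms. The first reactant, `[H]/[N:2]=[C:7](N)/[N:3]=[NH+:9]\[CH2-:6]`, is a chain: a methylene carbon C6 drawn with a negative charge, bonded to N9, which carries a hydrogen and a positive charge. N9 is bonded to N3, N3 to C7, and C7 bears an amino group and the imine nitrogen N2, which has one hydrogen. The second reactant is `C[CH2:8]O`. Its carbon C8 carries a methyl group, a hydroxyl group and the hydrogen H8.

The product is one molecule, `C[CH:8](O)[CH2:6][NH:9][N:3]=[C:7](N)[NH2:2]`. Setting the drawings side by side, three bonds change hands. C8-C6 forms. N2-H8 forms. C8-H8 breaks. Inside the chain the double bonds are redrawn. N3-N9 drops to a single bond, C7-N2 drops to a single bond, and C7-N3 rises to a double bond. The formal charges on C6 and N9 are gone in the product. The reacting atoms C8, H8, N2, C7, N3, N9 and C6 make a ring of seven at the transition state.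

What would one expect from the drawings alone? The forecaster reasoned that the hydrogen on C8 should be easy to remove, since it thought the neighbouring hydroxyl and methyl groups weaken that bond. It reasoned that cancelling the charges of the first reactant should push the step along. It also expected a real cost for breaking a bond to hydrogen and joining two carbons. The forecaster concluded that the barrier should be neither small nor very high. On the geometry, the forecaster argued that a basic N2 would take up H8 more readily than the two carbons would come into contact. It therefore expected a short N2-H8 contact and a long C8-C6 gap at the transition state, with N2-H8 the further advanced of the two.

Now the picture at the saddle point. The calculation gives 2.40 Å for C8-C6 and 1.31 Å for N2-H8 and 1.42 Å for C8-H8 at the transition state. On the carbon-carbon contact: the forecast of 2.25 Å for C8-C6 came out 0.15 Å too short, which counts as a hit. On the contact between nitrogen and hydrogen: the forecast of 1.35 Å for N2-H8 came out 0.04 Å too long, which counts as a hit.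

Distances say only so much, and bond orders tell how far each bond has changed. A word on definitions: the charges are IAO charges and the bond orders are of Wiberg's kind, in the IAO basis, at B3LYP-D3(BJ)/def2-SVP on the data set's geometries. The calculation finds that C8-C6 stands at 25% of its change in bond order at the transition state, and N2-H8 stands at 55% of its change in bond order. For the breaking bond, C8-H8 stands at 57% of its change in bond order. The hydrogen sits between its two partners: C8-H8 and N2-H8 are about equally far along at the transition state. On the two forming bonds: the blind forecast that N2-H8 would be further along than C8-C6 at the transition state holds: at the transition state, N2-H8 is further along than C8-C6. Averaged over the three, the three forming and breaking bonds have made 46% of their change in bond order on average at the transition state, and the saddle point is central.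

How does the chain look in the same picture? The calculation gives a C6-N9 bond order of 1.48 at the transition state, a C7-N2 bond order of 1.35 and a C7-N3 bond order of 1.42. And which kind of hydrogen is being handed over? The calculation puts a charge of 0.21 e on H8 and a charge of -0.56 e on N2.

That leaves the energies. For these, the level is B3LYP-D3/TZVP in the gas phase and the energies are given in electronic energy, unless something else is named; a barrier is counted from the separate reactants, each as the data set optimised it on its own. Bond orders and charges are ours, at B3LYP-D3(BJ)/def2-SVP on the geometries of the RGD1 data set; the energies are that set's own, at B3LYP-D3/TZVP; the set assigned the saddle point to this reaction with a trained classifier, and it reports no path followed from it at a DFT level. The climb comes out as a 37.2 kcal/mol barrier in electronic energy at B3LYP-D3/TZVP in the gas phase (above the separate reactants, each as the data set optimised it on its own). On the barrier: the blind forecast of 30.0 kcal/mol for the barrier in electronic energy at B3LYP-D3/TZVP in the gas phase (above the separate reactants, each as the data set optimised it on its own) came out 7.2 kcal/mol too low. Comparing the two sides, the calculation gives a -36.5 kcal/mol reaction energy in electronic energy at B3LYP-D3/TZVP in the gas phase (between the molecules of the two sides, each as the data set optimised it on its own). For the way back, the calculation gives a reverse barrier of 73.7 kcal/mol in electronic energy at B3LYP-D3/TZVP in the gas phase (above the product as the data set optimised it on its own).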